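Every bond survives this step, and the methoxy-bearing pyrimidine, the piperidine ring and the amine arm with its methyl and chlorobenzyl groups stand on both sides of it. The molecule is `[CH2:1]1[N:5]([c:4]2cc(ncn2)OC)[CH2:2][CH2:8][CH:7]([CH2:3]1)[N:6](Cc1cc(ccc1)Cl)C`. Both energies and geometries rest on a neural network potential, OrbMol v2. The moving part is the ring itself, the chain C2-C8-C7-C3-C1 closed through N5, with the pyrimidine joined at C4-N5 and the amine N6 carried on C7. The step is a piperidine ring passing out of its chair.

The forecaster began from the familiar cost of taking a saturated ring out of its chair, with eclipsing torsions setting the barrier at a half-chair-like transition state and residual strain remaining in a twist-boat product. N5 was judged no ordinary amine nitrogen, for its lone pair spread into the electron-poor pyrimidine through C4 and left it almost planar. That corner of the ring was therefore taken as flatter and softer than a carbon-carbon stretch, which removed part of the eclipsing penalty and trimmed both barrier and product energy. Mild crowding between the aryl ring and the equatorial hydrogens on C1 and C2 was thought to ease a little in the twist form, with conjugation kept. The tertiary amine on C7 was judged able to stay pseudo-equatorial, though small gauche or flagpole contacts were allowed to offset some of the relief. The chlorobenzyl arm and methoxy group were dismissed as remote, acting at most through conformational noise or weak dispersion contact. The forecast settled on a barrier somewhat under that of cyclohexane and an uphill product.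

N6 on C7 is equatorial in the starting chair. A chair stands at the start and a boat-like form at the end. The potential was built to copy ωB97M-V in def2-TZVPD. The group joined through C4-N5 turns as well. The angle sum at N5 moves from about 355° through 358° at the top to about 360°. The ring's puckering amplitude moves from 0.56 Å through 0.66 Å at the top to 0.76 Å. Barriers count from the first minimum, as gas-phase electronic energy. The calculation finds a barrier of 5.9 kcal/mol. The path started from a single starting conformer. For the barrier the guess came to 9.8 kcal/mol, 3.9 kcal/mol too high. The step ends 4.4 kcal/mol above its start, leaving 1.5 kcal/mol for the reverse step. The forecast of 5.0 kcal/mol for end minus start turned out 0.6 kcal/mol too high. The opposite chair lies beyond this step and was left out.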